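How do the two reactions drawn here compare when each is read from its structures and then carried through the calculation?

As drawn, `O=C1CO[CH2:6][CH2:9]1>>[H][H].O=C1CO[CH:6]=[CH:9]1` is the first reaction and `[H]/N=[C:4](\[CH:10]=N\[H])[CH:3](C)[C:8](N)=O>>C[CH:3]=[C:4]=N.[H]/N=[CH:10]/[C:8](N)=O` is the second reaction.

The answer starts at the drawings. The first reaction begins with a saturated five-membered ring that holds a ketone and one ether oxygen. Going round the ring from the carbonyl carbon, there is a methylene carbon, then the ring oxygen, then C6, then C9, and C9 closes the ring onto the carbonyl carbon. C6 is bonded to the ring oxygen and C9 to the carbonyl carbon, and the two are bonded to each other. Each of them bears two hydrogens, and one on each is named here after its carbon: H6 on C6 and H9 on C9. The carbonyl oxygen, the ring oxygen and the unlabelled methylene carbon keep their drawn bonds on both sides of the arrow.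

Now the changes. C9-H9 breaks and C6-H6 breaks. H9-H6 forms, and dihydrogen leaves the ring. C9-C6 rises to a double bond. The ring keeps its five atoms, with the ketone and the ether oxygen still in it, and C6 and C9 each keep one hydrogen. What is there at the end that was absent at the start is dihydrogen and a carbon-carbon double bond in the ring, with one end on the ring oxygen and the other on the carbonyl carbon. At the saddle point H6, H9, C6 and C9 form a ring of four atoms, and each bond that changes is one side of it.

All barriers here stand at ωB97M-V/def2-TZVP on geometries from B3LYP-D3(BJ)/def2-SVP in the gas phase; each barrier is counted from the minimum at the reactant end of the path. Temperature 298.15 K; zero-point and thermal terms from a frequency calculation at B3LYP-D3(BJ)/def2-SVP. For the first reaction, in kcal/mol: 99.1 in electronic energy, 93.0 with zero-point energy, 92.9 as an enthalpy, 93.2 as a free energy (harmonic, 1 atm), 93.1 as a free energy (low modes after Grimme, 1 M).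

The second reaction starts from an open chain with no ring in it. C3 bears a methyl group and one hydrogen, and it is bonded to C4 and to C8. C8 is the carbon of a primary amide group. C4 is the carbon of an imine group, and its other carbon neighbour is C10, the carbon of another imine group, which bears one hydrogen. Each imine nitrogen bears a hydrogen of its own. C3 and C4 thus sit in the middle of the chain, with the amide carbon C8 on one side and the imine carbon C10 on the other.

C3-C8 breaks and C4-C10 breaks. C8-C10 forms, and C3-C4 rises to a double bond. One product is a short chain of the methyl group, C3, C4 and a nitrogen, with two double bonds in a row at C4. The other product is an amide whose carbon C8 now carries C10, which is still an imine carbon. Every hydrogen of the drawing keeps its atom, and at the saddle point C3, C4, C8 and C10 form a ring of four atoms, all of them carbon.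

For the second reaction, in kcal/mol: 97.8 in electronic energy, 93.8 with zero-point energy, 93.8 as an enthalpy, 95.4 as a free energy (harmonic, 1 atm), 94.4 as a free energy (low modes after Grimme, 1 M). From 1 atm to 1 M neither free-energy barrier moves: in each reaction one species becomes one saddle point. What is left of the last step once the standard state is set aside, about 0.0 in the first reaction and about -1.0 kcal/mol in the second, is the low modes' treatment after Grimme.

Read side by side, the drawings share one outline of change: two bonds break, one bond forms, and a carbon-carbon bond between neighbouring atoms rises to a double bond. In both reactions the reacting atoms form a ring of four atoms at the saddle point. The first reaction keeps its ring and sheds a pair of hydrogens from neighbouring carbons, while the second reaction cuts an open chain at its middle and joins its two outer reacting carbons. In the first reaction the new bond joins two hydrogens and the bonds that break are bonds to hydrogen; in the second reaction the new bond joins two carbons and the bonds that break are carbon-carbon bonds. The groups differ too: a ketone and a ring oxygen in the first reaction, imine groups, an amide group and a methyl group in the second. Looking at which atoms the changing bonds end on, one or more of the bonds that form or break in the first reaction end at a hydrogen atom, in the second reaction none does; both start from one molecule and end as more than one; the two are paired because their electronic barriers lie within 5.0 kcal/mol, their heavy atoms within three, they share no molecule and are not of one class.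

In electronic energy the first reaction's barrier is the higher by 1.3 kcal/mol; in free energy (low modes after Grimme, 1 M) the second reaction's is, by 1.3 kcal/mol: the order has turned round. Zero-point energy changes the first reaction's barrier less the second's by -2.1, the step to enthalpy by -0.1, the step to free energy by -1.3 and the last step by +0.9 kcal/mol; a plus raises the first reaction's barrier against the second's. Of the four steps zero-point energy moves the gap most; that step leads in 81 of every 100 pairs of this kind (a hydrogen at the changing bonds in one reaction alone; both from one molecule to more than one) chosen as this one is, computed alike, in which one step leads at all; what zero-point energy gives, the last step takes back in part. With zero-point energy the first reaction's barrier changes by -6.1 and the second reaction's by -4.0 kcal/mol: the lower step is the first reaction's.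

The bond C9-H9 sits on the ring carbon that stands between the carbonyl carbon and C6.

As drawn, the first reaction starts with six bonds to hydrogen, the second with nine. The first reaction has six modes above 2,500 cm-1 in the reactant and four at the saddle point; the second has nine and nine; in both the first count equals the number of bonds to hydrogen atoms; the first reaction has two such modes fewer at its saddle point and two bonds to hydrogen that break, C9-H9 and C6-H6; the second reaction has none fewer and none that breaks. Of the two zero-point steps the modes above 2,500 cm-1 give -8.3 in the first reaction and -0.3 kcal/mol in the second, the lower in the first reaction; all other modes together give +2.2 in the first and -3.7 kcal/mol in the second. As in 82 of 100 pairs of this kind, the reaction with a hydrogen among the atoms whose bonds form or break has the lower zero-point step; this share is counted over all pairs of the kind, and asks only which zero-point step is the lower. The modes above 2,500 cm-1 are the stretches of the bonds to hydrogen; in the first reaction the two bonds to hydrogen that break have no such stretch at the saddle point, and these stretches' zero-point energy comes off the barrier; the modes above 2,500 cm-1 put 8.0 kcal/mol between the two zero-point steps, and all other modes together close 5.9 kcal/mol of that gap again.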